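A: The bonds to make and break stand in `C[C:9](C)(c1ccc(F)cc1)[C:7](=O)[N-:3][Br:5]>>C[C:9](C)(c1ccc(F)cc1)[N:3]=[C:7]=O.[Br-:5]`: C9-N3 forms, C9-C7 breaks and N3-Br5 breaks. C7-N3 rises to a double bond. C9 bears two methyl groups and a fluorinated benzene ring. In the reactant, N3 carries the negative charge and the bromine. On the product side, N3 is joined to C9 and C7, C7 has kept its oxygen, and the bromine is a free ion.

The step drawn here, read from left to right, is a Hofmann rearrangement of an N-haloamide anion to an isocyanate and a halide ion.

B: So C9 changes partner on the way. How high is the saddle point between the two ends? And when someone quotes "the barrier", which number do they mean?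

A: One saddle point carries several correct numbers, so we start from a stated convention. What follows is electronic energy at ωB97M-V/def2-TZVP on geometries from B3LYP-D3(BJ)/ma-def2-SVP (with p functions on hydrogen) in a conductor-like polarizable continuum model of water, with each barrier counted from the reactant at its lowest located minimum, wherever nothing else is named; the geometries were optimised in that medium too. On that footing the reactant faces a 21.4 kcal/mol barrier above the reactant at its lowest located minimum, in electronic energy at ωB97M-V/def2-TZVP//B3LYP-D3(BJ)/ma-def2-SVP (with p functions on hydrogen) in a conductor-like polarizable continuum model of water.

B: That is the bare electronic energy. What comes next?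

A: Zero-point energy is the vibrational energy that a molecule keeps even in its vibrational ground state. With it, the saddle point has a 19.6 kcal/mol barrier above the reactant at its lowest located minimum, in electronic energy with zero-point energy at ωB97M-V/def2-TZVP//B3LYP-D3(BJ)/ma-def2-SVP (with p functions on hydrogen) in a conductor-like polarizable continuum model of water.

B: And the correction taken alone?

A: At B3LYP-D3(BJ)/ma-def2-SVP (with p functions on hydrogen) in a conductor-like polarizable continuum model of water, electronic energy with zero-point energy in place of electronic energy lowers the barrier, counted from the reactant at its lowest located minimum, by 1.8 kcal/mol.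

B: And the next term along?

A: The step carries a 20.0 kcal/mol barrier above the reactant at its lowest located minimum, in enthalpy at ωB97M-V/def2-TZVP//B3LYP-D3(BJ)/ma-def2-SVP (with p functions on hydrogen) in a conductor-like polarizable continuum model of water. At B3LYP-D3(BJ)/ma-def2-SVP (with p functions on hydrogen) in a conductor-like polarizable continuum model of water, enthalpy in place of electronic energy lowers the barrier, counted from the reactant at its lowest located minimum, by 1.4 kcal/mol.

B: Then free energy, with every mode treated as harmonic.

A: The saddle point has an 18.6 kcal/mol barrier above the reactant at its lowest located minimum, in free energy (harmonic, 1 atm) at ωB97M-V/def2-TZVP//B3LYP-D3(BJ)/ma-def2-SVP (with p functions on hydrogen) in a conductor-like polarizable continuum model of water. At B3LYP-D3(BJ)/ma-def2-SVP (with p functions on hydrogen) in a conductor-like polarizable continuum model of water, free energy (harmonic, 1 atm) in place of electronic energy lowers the barrier, counted from the reactant at its lowest located minimum, by 2.8 kcal/mol.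

B: What does the treatment of the low modes after Grimme give?

A: That version carries a 19.0 kcal/mol barrier above the reactant at its lowest located minimum, in free energy (low modes after Grimme, 1 atm) at ωB97M-V/def2-TZVP//B3LYP-D3(BJ)/ma-def2-SVP (with p functions on hydrogen) in a conductor-like polarizable continuum model of water. At B3LYP-D3(BJ)/ma-def2-SVP (with p functions on hydrogen) in a conductor-like polarizable continuum model of water, free energy (low modes after Grimme, 1 atm) in place of electronic energy lowers the barrier, counted from the reactant at its lowest located minimum, by 2.4 kcal/mol.

B: One choice remains, the standard state. What do both free energies give on the molar scale?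

A: The harmonic version has an 18.6 kcal/mol barrier above the reactant at its lowest located minimum, in free energy (harmonic, 1 M) at ωB97M-V/def2-TZVP//B3LYP-D3(BJ)/ma-def2-SVP (with p functions on hydrogen) in a conductor-like polarizable continuum model of water. The Grimme version has a 19.0 kcal/mol barrier above the reactant at its lowest located minimum, in free energy (low modes after Grimme, 1 M) at ωB97M-V/def2-TZVP//B3LYP-D3(BJ)/ma-def2-SVP (with p functions on hydrogen) in a conductor-like polarizable continuum model of water.

B: Where does the step lead, once the saddle point is passed?

A: The step has a -44.0 kcal/mol reaction energy between the minima at the two ends of the path, in electronic energy at ωB97M-V/def2-TZVP//B3LYP-D3(BJ)/ma-def2-SVP (with p functions on hydrogen) in a conductor-like polarizable continuum model of water. The same step shows a -46.8 kcal/mol reaction energy between the minima at the two ends of the path, in electronic energy at B3LYP-D3(BJ)/ma-def2-SVP (with p functions on hydrogen) in a conductor-like polarizable continuum model of water.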